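Start with the drawing: `N#Cc1ccc([N:8]=[N+:1]=[N-:9])cc1.O=C1OC[CH:7]=[CH:4]1>>N#Cc1ccc([N:8]2[N:1]=[N:9][C@H:4]3C(=O)OC[C@@H:7]23)cc1`. Partner A is `N#Cc1ccc([N:8]=[N+:1]=[N-:9])cc1`, which bears N1, N8 and N9, and partner B is `O=C1[CH:4]=[CH:7]CO1`, which bears C4 and C7. N8 carries a benzene ring with a cyano group at the opposite ring position, N9 is the terminal nitrogen, and N1 stands between them. Partner B is a five-membered ring that contains an ester group. Its C4 stands next to the carbonyl carbon, and its C7 stands next to the methylene end of the ring. As drawn, from left to right, this step is a 1,3-dipolar cycloaddition of an azide to an alkene. Two bonds form, N8-C7 and N9-C4. C7-C4 drops to a single bond. N8-N1 drops to a single bond as well.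

What has to be known next? Do the two new bonds grow in step, or does one run ahead of the other? Which partner gives up electrons? What does bending each partner cost, and how high is the barrier?

Begin with the geometry. The saddle point has lengths of 2.08 Å for N8-C7 and 2.12 Å for N9-C4 at the transition state, and it carries a single imaginary frequency of 380i cm-1. How far has each new bond come? The charges are IAO charges and the bond orders are of Wiberg's kind, in the IAO basis, at B3LYP-D3(BJ)/def2-SVP. The bond order of N8-C7 at the transition state, 0.36, and that of N9-C4, 0.37, are about the same, and the two forming bonds have made 38% of their change in bond order on average at the transition state. What happens along the rest of the path? Along the path N9-C4 and N8-C7 change together, and along the path the bonds change in one stage. Where between the two ends does this geometry lie? The saddle point is early.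

Which way has charge moved between the partners? Partner B has given up 0.03 e of charge at the transition state, and partner A has taken up 0.03 e of charge at the transition state.

Now the height of the climb. Unless something else is named, barriers are counted from the separated molecules and given in free energy (low modes after Grimme, 1 atm), in the gas phase, at ωB97M-V/def2-TZVP//B3LYP-D3(BJ)/def2-SVP. The calculation arrives at a barrier of 34.4 kcal/mol in free energy (low modes after Grimme, 1 atm) above the separated molecules at ωB97M-V/def2-TZVP//B3LYP-D3(BJ)/def2-SVP in the gas phase.

What does the bending cost, in electronic energy? The electronic distortion energy of partner B at B3LYP-D3(BJ)/def2-SVP in the gas phase, 8.6 kcal/mol, is smaller than that of partner A, 22.3 kcal/mol. For the full balance in electronic energy, the 22.3 kcal/mol of electronic energy to distort partner A, the 8.6 kcal/mol of electronic energy to distort partner B and the electronic interaction energy of -16.7 kcal/mol between them add up to the barrier of 14.2 kcal/mol in electronic energy above the separated molecules at B3LYP-D3(BJ)/def2-SVP in the gas phase.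

One question remains: where does the step end? The calculation closes it with a reaction energy of -6.8 kcal/mol in free energy (low modes after Grimme, 1 atm) between the separate, relaxed molecules of the two sides at ωB97M-V/def2-TZVP//B3LYP-D3(BJ)/def2-SVP in the gas phase.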